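Note to self: start at the reactant end of the path, with two separate molecules on the page. One partner is `COC(=O)c1nccnn1`, a six-membered ring with three nitrogens in it. The other is `C#CBr`, an alkyne with bromine on one of its carbons. The whole step as drawn is `COC(=O)[c:7]1nc[cH:9][n:4][n:5]1.Br[C:1]#[CH:3]>>COC(=O)[c:7]1nc[cH:9][cH:3][c:1]1Br.[N:4]#[N:5]`.

The step drawn here, read from left to right, is a Diels-Alder reaction of a triazine or pyridazine with an alkyne in which dinitrogen leaves in the same kinetic step.

From the saddle point the path followed at this level leads down to the aromatic ring and dinitrogen and passes the bicyclic adduct's geometry without stopping at a minimum.

Reading the ring off the labels: C7 carries the ester group and is bonded to N5. N5 is bonded to N4, and N4 to C9, a ring carbon with a hydrogen on it. On the alkyne, C1 carries the bromine and C3 the hydrogen. Comparing the two sides of the drawing, C7-C1 and C9-C3 form, while C7-N5 and N4-C9 break. So N4 and N5 leave the ring as dinitrogen, and C1 and C3 take their place in a new six-membered ring with a single nitrogen. In that new ring C1, the carbon with the bromine, is bonded to C7, the carbon with the ester group. What I still have to pin down is where the saddle point lies, how high it is, and in what sequence these four bonds change.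

For everything below, the level here is B3LYP-D3(BJ)/def2-SVP in the gas phase and the kind of energy electronic energy, save where another is named; a barrier is measured from the complex of the two partners. The bond orders are of Wiberg's kind, in the IAO basis and the charges are IAO charges.

C7 and C9 are the atoms to watch, each of them picking up one bond and losing one. 2% into the stretch of the path in which the bonds change, the electronic energy at B3LYP-D3(BJ)/def2-SVP in the gas phase stands at 18.4 kcal/mol above the complex of the two partners; C7-C1 is 2.64 Å long (bond order 0.07), C9-C3 is 2.40 Å long (0.11), C7-N5 is 1.35 Å long (1.37), N4-C9 is 1.34 Å long (1.41).

Where does the transition state lie? The transition state comes at 17% of the stretch of the path in which the bonds change. And how high is it? The climb comes out as a barrier of 25.6 kcal/mol in electronic energy above the complex of the two partners at B3LYP-D3(BJ)/def2-SVP in the gas phase. Beside it stands a barrier of 28.4 kcal/mol in electronic energy above the complex of the two partners at ωB97M-V/def2-TZVP//B3LYP-D3(BJ)/def2-SVP in the gas phase.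

How far have the bonds come at that saddle point? Judged by how far the bond changes have come at the transition state, 19% on average (under 40% early, over 60% late), the transition state is early; the per cent of the stretch says where it lies on the way, which is another measure. Which of them stand level there? At the transition state, C7-C1, C7-N5 and N4-C9 are about equally far along.

Do the bonds change together or one after the other? Along the path C7-C1 changes before C7-N5, and along the path N4-C9 lags behind C9-C3. Where along the stretch do the two new bonds reach the midpoint of their change? C7-C1 reaches half of its change at 37% of the stretch of the path in which the bonds change, and C9-C3 reaches half of its change at 29% of that stretch. And what of the two ring bonds that break, C7-N5 and N4-C9? Along the path C7-N5 and N4-C9 change together. The path runs in two stages through a single transition state, with no minimum between them.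

Now back to C7-N5 and N4-C9, and to the new bonds at C1 and C3. 100% into the stretch of the path in which the bonds change, the electronic energy at B3LYP-D3(BJ)/def2-SVP in the gas phase stands at 71.7 kcal/mol below the complex of the two partners; C7-C1 is 1.41 Å long (bond order 1.29), C9-C3 is 1.41 Å long (1.38), C7-N5 is 2.29 Å long (0.09), N4-C9 is 2.34 Å long (0.08).

At 100% of that stretch the path is not yet at its end: the energy there lies 30.1 kcal/mol above the minimum at the product end of the path. The calculation finds a reaction energy of -101.8 kcal/mol in electronic energy between the minima at the two ends of the path at B3LYP-D3(BJ)/def2-SVP in the gas phase.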